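Notes to self on the displacement `O=[C:8](C(F)(F)F)[O-:7].FC(F)(F)[CH2:6][Br:1]>>O=[C:8](C(F)(F)F)[O:7][CH2:6]C(F)(F)F.[Br-:1]`.

Start from the drawings. The anion `O=[C:8](C(F)(F)F)[O-:7]` carries its formal negative charge on O7. O7 is bonded to the carbonyl carbon C8, and C8 also holds the doubly bonded oxygen and a trifluoromethyl group. The other partner, `FC(F)(F)[CH2:6][Br:1]`, has a methylene carbon C6 that bears Br1, two hydrogens and a trifluoromethyl group of its own. So each reacting centre has a trifluoromethyl group one carbon away from it: across C8 on the oxygen side, directly attached on the carbon side.

In the products, `O=[C:8](C(F)(F)F)[O:7][CH2:6]C(F)(F)F` and `[Br-:1]`, O7 is joined to C6 and Br1 has gone off as the anion. Reading the two sides against each other: O7-C6 forms, and C6-Br1 breaks. The negative charge is drawn on O7 at the start and on Br1 at the end. Nothing else in the skeleton is redrawn.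

Questions to carry along the path. How many stages does it have? Where along it does the transition state lie? How high is the barrier? At which point is each of the two bonds half changed?

Conventions, so I can read this back later: the level is B3LYP-D3(BJ)/ma-def2-SVP (with p functions on hydrogen) in a conductor-like polarizable continuum model of acetonitrile and the energies are given in electronic energy, unless something else is named; a barrier is counted from the complex of the two partners; the geometries were optimised in that medium too. Also, the bond orders are of Wiberg's kind, in the IAO basis and the charges are IAO charges.

On the shape, the path has a single stage.

Now walk from the reactant end. The things to look at near the start of the stretch are the distance from O7 to C6 and the state of the bond from C6 to Br1. In the calculation, 5% into the stretch of the path in which the bonds change, the electronic energy at B3LYP-D3(BJ)/ma-def2-SVP (with p functions on hydrogen) in a conductor-like polarizable continuum model of acetonitrile stands at 12.2 kcal/mol above the complex of the two partners; O7-C6 is 2.49 Å long (bond order 0.04), C6-Br1 is 2.06 Å long (0.92).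

Next, the top. By the computed path, the transition state comes at 54% of the stretch of the path in which the bonds change. As for its character, judged by how far the bond changes have come, the transition state is central.

The halfway marks of the two bonds come next, each stated on its own. For the bond to oxygen, O7-C6 is half changed at 62% of the stretch of the path in which the bonds change. For the bond to bromine, C6-Br1 is half changed at 53% of that stretch.

Past the top, look at the same two distances again, and at what remains between C6 and Br1. On the product side, 76% into the stretch of the path in which the bonds change, the electronic energy at B3LYP-D3(BJ)/ma-def2-SVP (with p functions on hydrogen) in a conductor-like polarizable continuum model of acetonitrile stands at 18.5 kcal/mol above the complex of the two partners; O7-C6 is 1.75 Å long (bond order 0.65), C6-Br1 is 2.70 Å long (0.19).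

That leaves the height of the climb. The path's own level yields a 24.2 kcal/mol barrier in electronic energy above the complex of the two partners at B3LYP-D3(BJ)/ma-def2-SVP (with p functions on hydrogen) in a conductor-like polarizable continuum model of acetonitrile. A single-point energy on the same geometries comes out as a 27.3 kcal/mol barrier in electronic energy above the complex of the two partners at ωB97M-V/def2-TZVP//B3LYP-D3(BJ)/ma-def2-SVP (with p functions on hydrogen) in a conductor-like polarizable continuum model of acetonitrile.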